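What a forecaster could see here was the drawn structures and the bonds that change; what it could not see was any number of the calculation. The step as drawn is `C/[C:3](c1ccccc1Cl)=[S+:6]\[O-:5].FC(F)(F)[C:8]#[CH:9]>>C[C@:3]1(c2ccccc2Cl)[S:6][O:5][C:8](C(F)(F)F)=[CH:9]1`. As drawn, from left to right, this step is a 1,3-dipolar cycloaddition of a sulfine (a thiocarbonyl oxide) to an alkyne. Partner A is `C/[C:3](=[S+:6]\[O-:5])c1ccccc1Cl`, which bears C3, O5 and S6, and partner B is `[CH:9]#[C:8]C(F)(F)F`, which bears C8 and C9. In partner A, C3 carries a methyl group and a chlorinated aryl ring and is doubly bonded to S6. S6 bears a formal positive charge, and O5 bears a formal negative one. In partner B, C9 is the terminal alkyne carbon and carries hydrogen, while C8 carries the trifluoromethyl group. Two bonds form, C3-C9 and O5-C8, and a five-membered ring of C3, S6, O5, C8 and C9 closes. C3-S6 drops to a single bond, and C9-C8 drops to a double bond.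

The forecaster reasoned that the trifluoromethyl group would pull electrons from the alkyne and make C9 its electrophilic end. It expected C3 to be the nucleophilic end of the dipole, with the methyl and aryl groups pushing density into it. The forecaster concluded that the C3-C9 interaction would lead. It expected O5-C8 to stay clearly longer at the transition state, since the oxygen end should be weakly nucleophilic and C8 should be no electrophilic site. The forecaster thought that opposing effects would decide the barrier. It argued that the trifluoromethyl group should lower the climb relative to an unactivated alkyne. It thought that C3 would have to pyramidalise and give up part of the aryl conjugation. It assumed that the alkyne would have to pay for bending toward the ring. The forecaster concluded that the barrier would come from a balance of these effects. The forecaster judged that the transition state would be central, since the forming bonds should still be long, the alkyne should be only moderately bent and the step should be strongly exothermic.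

The calculation locates a saddle point with a single imaginary frequency of 436i cm-1, and the path runs in one stage. The optimised structure has C3-C9 at 2.25 Å at the transition state. The forecast of 2.25 Å for C3-C9 was exactly right, which counts as a hit. At the oxygen terminus, the same structure has O5-C8 at 2.09 Å. The forecast of 2.55 Å for O5-C8 was 0.46 Å too long. The ring then closes with C3-C9 at 1.52 Å at the product end of the path and O5-C8 at 1.35 Å.

How far have the bonds come at the saddle point? The bond orders are of Wiberg's kind, in the IAO basis, at B3LYP-D3(BJ)/def2-SVP. The bond order of C3-C9 at the transition state, 0.32, and that of O5-C8, 0.31, are about the same, and the structure carries a synchronicity of 0.94 at the transition state. The bonds of the two partners stand at a C3-S6 bond order of 1.27 at the transition state, a C9-C8 bond order of 2.47 and an S6-O5 bond order of 1.16. C3-C9 makes up 52% of the stretching of the two forming bonds in the imaginary mode, and O5-C8 makes up 48% of the stretching of the two forming bonds in the imaginary mode. C3-C9 has made 32% of its change in bond order at the transition state, and O5-C8 has made 28% of its change in bond order. On average the two forming bonds stand at 30% of their change in bond order. The blind forecast that the transition state would be central does not hold: this is an early transition state.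

Turning to the energy, barriers are counted from the separated molecules; unless something else is named they are given in electronic energy, in the gas phase, at ωB97X-D/def2-TZVP//B3LYP-D3(BJ)/def2-SVP. Between the frontier orbitals of the two partners, the gap from the HOMO of partner A to the LUMO of partner B at B3LYP-D3(BJ)/def2-SVP, 5.9 eV, is smaller than the gap from the HOMO of partner B to the LUMO of partner A at B3LYP-D3(BJ)/def2-SVP, 6.4 eV. For the deformation of the partners, the electronic distortion energy of partner A at B3LYP-D3(BJ)/def2-SVP in the gas phase, 14.5 kcal/mol, is larger than that of partner B, 10.2 kcal/mol. Against this distortion stands an electronic interaction energy of -13.8 kcal/mol between the two distorted partners at the transition state at B3LYP-D3(BJ)/def2-SVP in the gas phase. The reaction as a whole carries a -52.6 kcal/mol reaction energy in electronic energy between the separate, relaxed molecules of the two sides at ωB97X-D/def2-TZVP//B3LYP-D3(BJ)/def2-SVP in the gas phase. For the saddle point itself, the calculation offers a barrier in electronic energy above the separated molecules at B3LYP-D3(BJ)/def2-SVP in the gas phase that comes to 11.0 kcal/mol. A second evaluation of the same structure gives a barrier in electronic energy above the separated molecules at ωB97X-D/def2-TZVP//B3LYP-D3(BJ)/def2-SVP in the gas phase that comes to 23.4 kcal/mol. The blind forecast of 19.0 kcal/mol for the barrier in electronic energy above the separated molecules at ωB97X-D/def2-TZVP//B3LYP-D3(BJ)/def2-SVP in the gas phase was 4.4 kcal/mol too low.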